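What barrier and what transition state belong to the step `C/[C:1]([N:2]=[N+:4]=[N-:8])=[N:5]\c1ccc(-c2ccccc2F)cc1>>C[c:1]1[n:2][n:4][n:8][n:5]1-c1ccc(-c2ccccc2F)cc1`? A forecaster was given the structures, the bonds that change, the level, the medium and this question, and it saw no calculated number. As drawn, from left to right, this step is an azide-tetrazole ring closure.

The structures can be read directly. In `C/[C:1]([N:2]=[N+:4]=[N-:8])=[N:5]\c1ccc(-c2ccccc2F)cc1`, C1 carries the methyl group, is joined to N5 by a double bond and holds the azide arm through N2. The arm runs from N2 through N4 to the terminal atom N8, and N5 carries the aryl group with its fluorinated outer ring. The drawn change is one new bond, N5-N8, and no bond breaks. The product `Cc1nnnn1-c1ccc(-c2ccccc2F)cc1` comes out of that closure. It holds a five-membered ring of one carbon and four nitrogen atoms.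

The forecaster reasoned that the lone pair on N5 would reach round to N8. It reasoned that the azide arm already stood cis to that lone pair, so that no isomerisation would be folded into the step. The forecaster judged that the methyl group on C1 would matter little. It argued that the aryl group would draw the lone pair into conjugation, which should make N5 less nucleophilic and raise the barrier slightly. The fluorinated tail should be too remote from the reacting atoms to have a large effect. The forecaster guessed a figure for the barrier from these points.

For the transition state, the forecaster pictured the azide bending substantially while N5 pivoted toward N8. It guessed a length for the forming bond from cyclizations of this type. The forecaster concluded that nothing should shift the transition state toward either end, so that it would be central.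

Now the calculation. The path runs in one stage, and the optimised saddle point carries a single imaginary frequency of 261i cm-1. The level is ωB97M-V/def2-TZVP//B3LYP-D3(BJ)/def2-SVP in the gas phase and the energies are given in electronic energy, unless something else is named; a barrier is counted from the minimum at the reactant end of the path.

How high is the climb? The closure costs a barrier of 14.9 kcal/mol in electronic energy above the minimum at the reactant end of the path at ωB97M-V/def2-TZVP//B3LYP-D3(BJ)/def2-SVP in the gas phase. The blind forecast of 17.0 kcal/mol for the barrier in electronic energy above the minimum at the reactant end of the path at ωB97M-V/def2-TZVP//B3LYP-D3(BJ)/def2-SVP in the gas phase lies 2.1 kcal/mol over the calculated value. For the step as a whole, the calculation has a reaction energy in electronic energy between the minima at the two ends of the path at ωB97M-V/def2-TZVP//B3LYP-D3(BJ)/def2-SVP in the gas phase that comes to -18.1 kcal/mol.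

How far apart are the two joining atoms at the top of that climb? The ring of the product has N5-N8 at 1.36 Å at the product end of the path, and the optimised transition state has N5-N8 at 2.17 Å at the transition state. The forecast of 2.00 Å for N5-N8 is 0.17 Å shorter than the calculated value.

Charges are IAO charges and bond orders are Wiberg bond orders in the IAO basis, at B3LYP-D3(BJ)/def2-SVP. Now the charges on the two atoms that join. The computed reactant has -0.32 e on N5 at the reactant end of the path, and the transition state has -0.24 e on N5 at the transition state. The terminal atom of the arm shows -0.12 e on N8 at the reactant end of the path, and then -0.07 e on N8 at the transition state.

What of the bonds themselves? Around the closing ring, the saddle point has a bond order of 0.33 for N5-N8, a bond order of 1.15 for C1-N2 and a bond order of 1.67 for N5-C1. Within the azide arm there stands a bond order of 2.21 for N4-N8. N5-N8 has covered 24% of the way to its product bond order. The blind forecast that the transition state would be central does not hold: the transition state is early.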